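`CC(C)(C)[C:6]#[N+:2][N-:5]C.O=C[CH:7]=[CH2:9]>>CC(C)(C)[C:6]1=[N:2][N:5](C)[C@H:7](C=O)[CH2:9]1`

`CC(C)(C)[C:6]#[N+:2][N-:5]C.C[CH:7]=[CH2:9]>>CC(C)(C)[C:6]1=[N:2][N:5](C)[C@@H:7](C)[CH2:9]1`

One class holds both reactions shown: taken from left to right as drawn, either one is a 1,3-dipolar cycloaddition of a nitrile imine to an alkene.

The left-hand side of the formyl member and of the methyl member holds one and the same nitrile imine: C6 carries a tert-butyl group, N5 carries a methyl group, C6-N2 is a triple bond, N2 bears a formal positive charge and N5 a formal negative charge. Beside it stands an alkene with the double bond C9-C7, in which C9 is the terminal methylene carbon. The right-hand side of each member is a single molecule, with a five-membered ring of C6, N2, N5, C7 and C9. Two bonds are new on that side: C6-C9 and N5-C7. No bond between the labelled atoms is gone. C9-C7 drops to a single bond, C6-N2 is a double bond on the right-hand side, and the formal charges on N2 and N5 are gone. The one group that is changed stands on C7: a formyl group in the formyl member, a methyl group in the methyl member. On the left-hand side it is a substituent of the alkene carbon C7; on the right-hand side it is a substituent of the ring carbon C7, which is bonded to N5 and C9. In both members, on both sides, the group therefore sits directly on an atom whose bonds change.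

Neither the level nor the medium changes: each number is a reaction energy at B3LYP-D3(BJ)/def2-SVP in the gas phase; two reaction energies within 1.0 kcal/mol of each other are too close to call; otherwise the more negative one is named as the lower; structures are not part of the comparison: reactants and products are those of B3LYP-D3(BJ)/def2-SVP, and so are the harmonic frequencies; either member's reaction energy is a difference between the separate, relaxed molecules of the two sides: right-hand side less left-hand side; the zero-point-corrected energy of a molecule is its electronic energy together with what its harmonic vibrations hold at absolute zero.

For the reaction energy in electronic energy the calculation returns -63.0 kcal/mol for the formyl member and -66.6 kcal/mol for the methyl member, so that the methyl member lies 3.6 kcal/mol lower.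

In the zero-point-corrected energy the formyl member shows a reaction energy of -58.2 kcal/mol, the methyl member one of -61.3 kcal/mol: a difference of 3.1 kcal/mol, and the methyl member lies lower.

Subtracting the formyl member's reaction energy from the methyl member's gives the energy of a formal exchange: the methyl member's reaction forwards, the formyl member's backwards.

Between electronic energy and the zero-point-corrected energy the shifts in reaction energy are +4.8 kcal/mol for the formyl member, +5.3 kcal/mol for the methyl member: the difference goes from -3.6 kcal/mol to -3.1 kcal/mol, a change of 0.5 kcal/mol.

From 213 reactions of this class 178 pairs were formed and counted: this change of the kind of energy shifts a reaction energy by 5.2 kcal/mol and the difference within a pair by 0.3 kcal/mol, median sizes; in eight pairs out of ten the difference changes by at most 0.5 kcal/mol; a lower member can be named in electronic energy in 123 pairs: in the zero-point-corrected energy the same member is lower in 117, the other in none, and the call is too close in 6; this pair was itself counted for the class.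

On a further pair from this class, estimate the difference in the zero-point-corrected energy by the one in electronic energy; eight times out of ten the two lie within 0.5 kcal/mol; of the 123 ranked pairs the ranking survives in 117; single reaction energies are shifted at least twice as much, 5.2 kcal/mol against 0.3 kcal/mol in the median; what is measured is the change of the kind of energy, not the error of the harmonic treatment.

For this pair the rule is off by 0.5 kcal/mol, a miss within the 0.5 kcal/mol that covers eight pairs in ten; the ranking is the same both times: the methyl member lies lower in electronic energy and in the zero-point-corrected energy.

How often such an estimate holds was counted on some computed cases of the class; for further cases it may hold less often.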